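Look at the board: `C[Si:3]Cl.CC(C)(C)[SiH3:6]>>CC(C)(C)[SiH2:6][Si@H:3](C)Cl`. Start with what sits around the reacting atoms. Si3 carries a methyl group and a chlorine atom, and nothing else. Si6 carries a tert-butyl group, two hydrogens and H6, the hydrogen that moves. As drawn, from left to right, this step is an insertion of a silylene into the Si-H bond of a hydrosilane. The silylene in this step bears a chlorine atom on its silicon. Partner A is `C[Si:3]Cl`, which bears Si3, and partner B is `CC(C)(C)[SiH3:6]`, which bears Si6 and H6.

What has to happen to the bonds? Compare the two sides of the arrow and you can list them yourself. Si3-Si6 forms, Si3-H6 forms, and Si6-H6 breaks. That puts three bonds in play around one hydrogen and two silicon atoms. Does all of this happen in a single passage, or is there an intermediate on the way? How far has each bond travelled at the saddle point? Which partner gives electrons? How high is the climb, and where does the step end? Take them one at a time.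

The path runs in one stage. Now stop at the saddle point itself. What marks it as one? The calculation finds a single imaginary frequency of 273i cm-1. And the geometry there? The optimised structure has lengths of 2.44 Å for Si3-Si6 and 1.73 Å for Si3-H6 and 1.69 Å for Si6-H6 at the transition state.

To go from lengths to progress, you need a convention: the bond orders are of Wiberg's kind, in the IAO basis and the charges are IAO charges, at B3LYP-D3(BJ)/def2-SVP. How far has each bond come, then? At the saddle point you read Si3-Si6 with a bond order of 0.59 at the transition state, Si3-H6 with a bond order of 0.53 and Si6-H6 with a bond order of 0.41. The three forming and breaking bonds have made 48% of their change in bond order on average, and the calculation reports a synchronicity of 0.92 at the transition state. Where does this point lie between the two ends? The saddle point is central.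

Now, which partner gives electrons? Begin with the frontier orbitals: the gap from the HOMO of partner B to the LUMO of partner A at B3LYP-D3(BJ)/def2-SVP, 5.0 eV, is smaller than the gap from the HOMO of partner A to the LUMO of partner B at B3LYP-D3(BJ)/def2-SVP, 7.3 eV. Then look at the charge itself: partner B has given up 0.12 e of charge at the transition state, and partner A has taken up 0.12 e of charge at the transition state.

That leaves the energy. Unless the sentence names something else, read every energy as free energy (harmonic, 1 atm) at M06-2X/def2-TZVP on geometries from B3LYP-D3(BJ)/def2-SVP in the gas phase and every barrier as measured from the complex of the two partners. How high is the climb? The calculation gives a barrier of 7.9 kcal/mol at M06-2X/def2-TZVP//B3LYP-D3(BJ)/def2-SVP in the gas phase, in free energy (harmonic, 1 atm), above the complex of the two partners. And where does the step end? The whole step comes with a reaction energy of -35.3 kcal/mol at M06-2X/def2-TZVP//B3LYP-D3(BJ)/def2-SVP in the gas phase, in free energy (harmonic, 1 atm), between the minima at the two ends of the path.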